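Notes for later, on this reaction as drawn: `C[C:3](=O)[OH:8].C=[C:6]=[C:2](C)C>>C=[C:6]([OH:8])[C:2](C)(C)[C:3](C)=O`.

The forecaster thought of a concerted group transfer on seeing these structures: a carboxylic acid adding across one double bond of an allene. Reading the drawing comes next. Partner A is `C[C:3](=O)[OH:8]`, which bears C3 and O8, and partner B is `C=[C:6]=[C:2](C)C`, which bears C2 and C6. In partner A, C3 carries a methyl group, a carbonyl oxygen and the hydroxyl oxygen O8. In partner B, C6 is the central carbon and C2 is the end with two methyl groups, while the other end of C6 is a methylene end. In the product, C3-C2 forms, O8-C6 forms, C3-O8 breaks, and C2-C6 drops to a single bond. O8 now sits on C6 as a hydroxyl group, and C3 keeps its methyl group and its carbonyl oxygen. The reacting atoms C3, C2, C6 and O8 make a ring of four atoms at the transition state.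

The forecaster reasoned that a four-centre exchange with no hydrogen transfer would be costly. It argued that in-plane orbitals would overlap poorly in a square arrangement. It expected C3 to pass through a partially tetrahedral geometry on the way. The two methyl groups on C2 should add to the cost, since the new carbon-carbon bond would form at a fully substituted centre. The forecaster reasoned that the carbonyl on C3 would give up stabilization as the carbon-oxygen bond stretched, and that the product enol would recover only part of it. The step should then come out roughly thermoneutral or somewhat uphill. The forecaster concluded that the barrier would lie in the range of such four-centre processes. Both partial bonds should be substantially developed to make up for the poor overlap, so the transition state should be central. The forecaster guessed one length for the breaking C3-O8 and one for the forming O8-C6.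

Now the calculation. Unless something else is named, an energy here is an electronic energy at ωB97M-V/def2-TZVP on geometries from B3LYP-D3(BJ)/def2-SVP in the gas phase, and a barrier is counted from the separated molecules. The opening question is how high the climb is and how it divides between the two molecules. The 29.0 kcal/mol of electronic energy to distort partner A, the 18.1 kcal/mol of electronic energy to distort partner B and the electronic interaction energy of 5.7 kcal/mol between them add up to the barrier of 52.8 kcal/mol in electronic energy above the separated molecules at B3LYP-D3(BJ)/def2-SVP in the gas phase. The reference figure for this step is a barrier in electronic energy above the separated molecules at ωB97M-V/def2-TZVP//B3LYP-D3(BJ)/def2-SVP in the gas phase that comes to 57.3 kcal/mol. The blind forecast of 48.0 kcal/mol for the barrier in electronic energy above the separated molecules at ωB97M-V/def2-TZVP//B3LYP-D3(BJ)/def2-SVP in the gas phase was 9.3 kcal/mol too low.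

Then the geometry, one bond at a time, starting with the bond that breaks. C3-O8 starts from a C3-O8 distance of 1.35 Å at the reactant end of the path, and the saddle point has a C3-O8 distance of 1.60 Å at the transition state. The forecast of 1.95 Å for C3-O8 was 0.35 Å too long.

Next comes the new bond to the central carbon of the allene. The optimised structure ends with an O8-C6 distance of 1.35 Å at the product end of the path, and the saddle point has an O8-C6 distance of 1.86 Å at the transition state. The forecast of 1.85 Å for O8-C6 was 0.01 Å too short, which counts as a hit.

The carbon-carbon bond remains, and for it the path has a C3-C2 distance of 2.06 Å and a C3-C2 distance of 1.55 Å at the product end of the path.

Where does the charge go? For this and for the bond orders, note that the bond orders are of Wiberg's kind, in the IAO basis and the charges are IAO charges, at B3LYP-D3(BJ)/def2-SVP. Between the molecules, partner B has given up 0.10 e of charge at the transition state, and partner A has taken up 0.10 e of charge at the transition state. Atom by atom, the central carbon of the allene has -0.01 e on C6 at the reactant end of the path against 0.19 e on C6 at the transition state. The methyl-bearing end has -0.01 e on C2 at the reactant end of the path against -0.11 e on C2 at the transition state. On the orbital side, the gap from the HOMO of partner B to the LUMO of partner A at B3LYP-D3(BJ)/def2-SVP, 6.8 eV, is smaller than the gap from the HOMO of partner A to the LUMO of partner B at B3LYP-D3(BJ)/def2-SVP, 8.1 eV.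

Last question: how does the path run, and how far have the bonds come at its top? The path runs in one stage, and along the path C3-C2 and C3-O8 change together. The saddle point shows C3-C2 with a bond order of 0.39 at the transition state, O8-C6 with a bond order of 0.41 and C3-O8 with a bond order of 0.65. The old double bond stands as C2-C6 with a bond order of 1.31. The three forming and breaking bonds have made 40% of their change in bond order on average. The blind forecast that the transition state would be central does not hold: this is an early transition state.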